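The bonds that have to be made and broken are read off the labelled step `C[S@@:9](=[O:8])[C@:3](C)(c1ccccc1)[CH3:7]>>C[S:9][OH:8].C[C:3](c1ccccc1)=[CH2:7]`. The step drawn here, read from left to right, is a sulfoxide syn elimination. One bond is new on the product side, H7-O8, and two are gone, H7-C7 and C3-S9. The reactant `C[S@@](=O)C(C)(C)c1ccccc1` is a single neutral molecule, a sulfoxide whose sulfur S9 carries a methyl group, the doubly bonded oxygen O8 and the carbon C3. C3 in turn bears a phenyl group, a methyl group and the methyl carbon C7, which holds H7; the two methyl groups on C3 are alike as drawn, and the labels single out one of them. Hydrogen H7 passes from C7 to O8. S9 and C3 part, and one molecule becomes two. One product, `C[S:9][OH:8]`, is a sulfenic acid: S9 bears a methyl group and a singly drawn bond to O8, and O8 carries the former H7. The other product, `[CH2:7]=[C:3](C)c1ccccc1`, is an alkene: C7-C3 rises to a double bond, C7 is a terminal methylene group with two hydrogens, and C3 bears the phenyl group and the remaining methyl group. All energies are electronic energies in the gas phase; the geometries come from B3LYP-D3(BJ)/def2-SVP and stay the same at both levels; reaction energies are differences between the separate, relaxed molecules of the two sides. For this step the calculation gives a reaction energy of 12.8 kcal/mol at B3LYP-D3(BJ)/def2-SVP and of 17.6 kcal/mol at B3LYP-D3(BJ)/def2-TZVP, a shift of +4.8 kcal/mol. Within the class, over 87 counted steps, shifts run from +2.9 kcal/mol to +6.2 kcal/mol in eight cases of ten, with a median of +5.3 kcal/mol; this step is among those counted and lies inside that span. For a further step of this class, add 5.3 kcal/mol to its reaction energy at B3LYP-D3(BJ)/def2-SVP to estimate the one at B3LYP-D3(BJ)/def2-TZVP, give or take 2.4 kcal/mol, that span's farthest reach from its median; the margin tells how well the one level can stand in for the other in this class, not how accurate either is. This step by the rule: 12.8 kcal/mol plus 5.3 kcal/mol comes to 18.1 kcal/mol, where B3LYP-D3(BJ)/def2-TZVP gives 17.6 kcal/mol, 0.5 kcal/mol away, inside the margin.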